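`N[C:2](=O)[CH3:5].[H]/N=[N:4]/[H]`

Notes to self on this step. The reacting carbon C2 is the carbonyl carbon of acetamide: it carries the doubly bonded oxygen, an amino group and the methyl carbon C5, and C5 carries three hydrogens. The partner is diazene: N4 is one end of its nitrogen-nitrogen double bond and bears the single hydrogen H4, and the other nitrogen bears a hydrogen of its own, trans to H4 as drawn. The reaction as drawn: `N[C:2](=O)[CH3:5].[H]/N=[N:4]/[H]>>[CH4:5].[H]/N=[N:4]/[C:2](N)=O`. The steps of one class all share one pattern of changing bonds between the same elements; in this step a carbon-hydrogen bond forms, a carbon-nitrogen bond forms, a carbon-carbon bond breaks and a hydrogen-nitrogen bond breaks; the members are steps that start from two molecules, taken from a public data set and computed anew. In the steps of one class the same bonds change and the same ones share an atom; the members have at most 10 non-hydrogen atoms.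

Neither reactant carries a formal charge as drawn, and neither contains a ring. Two bonds break and two form. On the acetamide side, C5-C2 breaks and takes the methyl carbon off the carbonyl carbon. On the diazene side, N4-H4 breaks. H4 is picked up by the methyl carbon in the new bond C5-H4, and the carbonyl carbon is picked up by the nitrogen in the new bond C2-N4. At the saddle point the reacting atoms C2, C5, H4 and N4 form a ring of four atoms. In the products, C5 bears four hydrogens, and that molecule is methane. N4 now bears C2 in place of H4, and the second product is a diazene with a carbamoyl group on N4.

Barriers from the separated molecules, in electronic energy, in the gas phase, on geometries optimised at B3LYP-D3(BJ)/def2-SVP. At B3LYP/def2-SVP this step's barrier is 81.6 kcal/mol, at B3LYP-D3(BJ)/def2-SVP 77.6 kcal/mol: a move by -4.0 kcal/mol. Eight of ten of the 90 steps of its class computed alike show a move between -7.7 kcal/mol and -4.5 kcal/mol, with a median of -6.2 kcal/mol: this step lies over the upper end of that span. Add the class's median to a barrier at B3LYP/def2-SVP: in eight of ten or more of these steps the sum lay within 1.7 kcal/mol of the barrier at B3LYP-D3(BJ)/def2-SVP; on a next step of the class allow for as much. On this step itself the barrier at B3LYP/def2-SVP lies 4.0 kcal/mol from the one at B3LYP-D3(BJ)/def2-SVP; the median added brings it to 75.4 kcal/mol, 2.2 kcal/mol away: outside the allowance. This step belongs to the 90 steps counted. With the geometries unchanged, a better level, ωB97M-V/def2-TZVP, gives this step a barrier of 89.2 kcal/mol.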